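The bond that has to be made in `c1coc(-c2cn[c:9]([N:8]=[N+:6]=[N-:4])[n:5]c2)c1>>c1coc(-c2cn[c:9]3[n:8][n:6][n:4][n:5]3c2)c1` is N5-N4, and no bond has to be broken. The step drawn here, read from left to right, is an azide-tetrazole ring closure. N5 is a nitrogen of the six-membered ring and stands next to C9. N4 is the terminal nitrogen of the azide group, which is attached to C9 through N8. Counted through the chain, three atoms lie between the two partners of the new bond: C9, N8 and N6. The reactant as drawn carries a formal positive charge on N6 and a formal negative charge on N4, and the product as drawn carries no formal charges. The two structures hold the same atoms, and no hydrogen changes place.

In the drawing, N4 has one neighbour, N6, and N5 has two ring neighbours. Closing N5-N4 gives N4 a second neighbour and N5 a third. It also creates a five-membered ring of C9, N8, N6, N4 and N5, which shares C9 and N5 with the six-membered ring. Bond orders are Wiberg bond orders in the IAO basis. Two further bonds take part, C9-N8 and N6-N4: neither is made or broken, and their change is one of bond order. The furan ring sits on the carbon opposite C9, and none of its bonds is among those that change.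

Several things remain open. Does the path pass through more than one stage? Where on it does the transition state lie, and how high is it? How far has N5-N4 come at that point? And where does the product end stand against the reactant end?

For the energies that answer these questions, the level is B3LYP-D3(BJ)/def2-SVP in the gas phase and the energies are given in electronic energy, unless something else is named; a barrier is counted from the minimum at the reactant end of the path. The path has a single stage. The place to look is the saddle point, and the transition state lies at 49% of the stretch of the path in which the bonds change. The atoms to watch there are N5 and N4, the pair that the new bond joins. 49% into the stretch of the path in which the bonds change, the electronic energy at B3LYP-D3(BJ)/def2-SVP in the gas phase stands at 24.8 kcal/mol above the minimum at the reactant end of the path; N5-N4 is 1.94 Å long (bond order 0.47). Judged by how far the bond changes have come, the transition state is early. The climb to the saddle point comes out as a barrier in electronic energy above the minimum at the reactant end of the path at B3LYP-D3(BJ)/def2-SVP in the gas phase that comes to 24.8 kcal/mol. Beside it stands a barrier in electronic energy above the minimum at the reactant end of the path at ωB97M-V/def2-TZVP//B3LYP-D3(BJ)/def2-SVP in the gas phase that comes to 23.9 kcal/mol.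

At what place in the stretch has N5-N4 reached the midpoint of its change? N5-N4 is half changed at 59% of the stretch of the path in which the bonds change. Beyond the saddle point lies the next place to look. The atoms of interest are again N5 and N4, now on the product side of the path. 96% into the stretch of the path in which the bonds change, the electronic energy at B3LYP-D3(BJ)/def2-SVP in the gas phase stands at 11.2 kcal/mol above the minimum at the reactant end of the path; N5-N4 is 1.44 Å long (bond order 1.09). The point at 96% of that stretch is not the path's end: its energy stands 5.2 kcal/mol above the minimum at the product end of the path. For the step as a whole, the calculation gives a reaction energy in electronic energy between the minima at the two ends of the path at B3LYP-D3(BJ)/def2-SVP in the gas phase that comes to 6.0 kcal/mol.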